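Let us put `[H]/N=[C:6](/OC)[O:8][CH:7]=O` on the board and ask what a forecaster, shown only the drawing, thinks on seeing it. The forecaster pictured the loss of carbon dioxide in one motion, with H7 expected to travel as a hydride from C7 to C6. Read off the drawing, the job is plain enough. C6-H7 forms, C7-H7 breaks and C6-O8 breaks, and what remains is `[H]/N=[CH:6]/OC` next to `O=[C:7]=[O:8]`. The reacting atoms C6, O8, C7 and H7 close a ring of four atoms at the transition state.

How high would the forecaster set the climb? The forecaster reasoned that a hydride shift across so small a ring should be intrinsically costly. It thought the departing fragment would have to bend its frame around O8 while the leaving bond would still be partly intact. On the other side of the ledger, the forecaster argued that the methoxy group and the imine nitrogen on C6 should make that carbon ready to accept a hydride. It reasoned also that the release of a very stable fragment should push the reaction along and take something off the barrier. The cost of the small ring, in the forecaster's view, would remain.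

And the look of the saddle point? The forecaster assumed that breaking and forming would be tightly coupled. It expected C6-O8 to be stretched beyond a normal single bond though not yet severed, and it expected C7-H7 to be elongated with H7 roughly midway between the two carbons. The forecaster judged that the push from the products might pull the transition state toward the reactant side, while the new bond to C6 was thought to balance that pull. Its call for the position would therefore be central.

Now we turn to the optimised structures, and we start with geometry. In the starting molecule we have C7-H7 at 1.11 Å at the reactant end of the path and C6-O8 at 1.39 Å. For the hydrogen's old bond, the saddle point shows C7-H7 at 1.25 Å at the transition state. The forecast of 1.40 Å for C7-H7 is 0.15 Å longer than the calculated value and counts as a hit. For the bond that ties the formate to the imidate carbon, the same structure has C6-O8 at 2.12 Å. On that distance, the forecast of 1.95 Å for C6-O8 is 0.17 Å shorter than the calculated value. The new bond is our third item, and C6-H7 at the transition state, 1.63 Å, is longer than C7-H7, 1.25 Å. H7 thus sits nearer to C7 than the roughly midway position the forecaster expected.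

Next we ask how far each bond has come. A word on definitions: bond orders are Wiberg bond orders in the IAO basis and charges are IAO charges. In the calculation C6-O8 has made 79% of its change in bond order at the transition state, whereas C7-H7 has made 32% of its change in bond order. For the bond being made, C6-H7 has made 24% of its change in bond order. With C6-O8 running ahead of the hydrogen transfer, breaking and forming are less tightly coupled than the forecaster assumed. We also find that on average the three forming and breaking bonds stand at 45% of their change in bond order. Regarding where the saddle point sits, the blind forecast that the transition state would be central holds: the transition state is central.

What moves at the top? The structure has a single imaginary frequency of 882i cm-1, and C6-H7 makes up 68% of the stretching of the three forming and breaking bonds in the imaginary mode.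

Energies remain for us. Our convention is this: barriers are counted from the minimum at the reactant end of the path; unless something else is named they are given in electronic energy, in the gas phase, at B3LYP-D3(BJ)/def2-SVP. From end to end the path spans a -25.3 kcal/mol reaction energy in electronic energy between the minima at the two ends of the path at B3LYP-D3(BJ)/def2-SVP in the gas phase. On the same geometries we get a 64.6 kcal/mol barrier in electronic energy above the minimum at the reactant end of the path at M06-2X/def2-TZVP//B3LYP-D3(BJ)/def2-SVP in the gas phase. A second check yields a 62.0 kcal/mol barrier in electronic energy above the minimum at the reactant end of the path at ωB97M-V/def2-TZVP//B3LYP-D3(BJ)/def2-SVP in the gas phase. At the level of the geometries themselves the climb comes out as a 55.7 kcal/mol barrier in electronic energy above the minimum at the reactant end of the path at B3LYP-D3(BJ)/def2-SVP in the gas phase. The blind forecast of 50.0 kcal/mol for the barrier in electronic energy above the minimum at the reactant end of the path at B3LYP-D3(BJ)/def2-SVP in the gas phase lies 5.7 kcal/mol under the calculated value.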